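The question is how high the barrier of this step stands and what that figure depends on: `COB(OC)[C@@H]1[C@@H](C)[C@@H:2]2[N:4]=[N:5][C@H:1]1[CH:9]=[N:6]2>>COB(OC)[C@@H]1[C@@H](C)[CH:2]=[N:6][CH:9]=[CH:1]1.[N:5]#[N:4]`. C1 bears N5 and C9, and its ring neighbour carries the boronate group with two methoxy groups on boron. C2 bears N4 and N6, and its ring neighbour carries the methyl group. On the right stand a six-membered ring holding one nitrogen atom and a molecule of dinitrogen. Comparing the two sides, C1-N5 and N4-C2 break. N5-N4 becomes a triple bond, C1-C9 rises to a double bond, C2-N6 rises to a double bond and N6-C9 drops to a single bond. As drawn, from left to right, this step is a retro-Diels-Alder loss of dinitrogen from the bicyclic adduct of an azine and an alkene.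

The forecaster reasoned that dinitrogen was an exceptionally stable molecule to release. It reasoned that the adjacent pi system would push on the departing bonds. It thought the remaining ring would gain conjugation from its two new double bonds. The forecaster expected a barrier all the same because two sigma bonds would still have to be partly broken before the triple bond was paid back. The reaction energy should be strongly negative, since two carbon-nitrogen single bonds would be traded for the third nitrogen bond and two conjugated double bonds.

For the figures that follow, energies are given in electronic energy at ωB97M-V/def2-TZVP//B3LYP-D3(BJ)/def2-SVP in the gas phase, unless something else is named, and a barrier is counted from the reactant at its lowest located minimum. Now the height of the climb. The step has a barrier in electronic energy above the reactant at its lowest located minimum at ωB97M-V/def2-TZVP//B3LYP-D3(BJ)/def2-SVP in the gas phase that comes to 11.7 kcal/mol. The blind forecast of 17.0 kcal/mol for the barrier in electronic energy above the reactant at its lowest located minimum at ωB97M-V/def2-TZVP//B3LYP-D3(BJ)/def2-SVP in the gas phase lies 5.3 kcal/mol over the calculated value. The second possible zero is the path's own reactant end, with a barrier in electronic energy above the minimum at the reactant end of the path at ωB97M-V/def2-TZVP//B3LYP-D3(BJ)/def2-SVP in the gas phase that comes to 11.7 kcal/mol.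

The same saddle point and minima also carry energies from other levels. With the saddle point and the minima on both sides kept as optimised at B3LYP-D3(BJ)/def2-SVP, the barrier in electronic energy above the reactant at its lowest located minimum in the gas phase comes to 8.4 kcal/mol at B3LYP-D3(BJ)/def2-SVP, 11.2 kcal/mol at PBE0-D3(BJ)/def2-TZVP, 13.5 kcal/mol at ωB97X-D/def2-SVP and 11.7 kcal/mol at ωB97M-V/def2-TZVP. Each move away from the level of the geometry has its own size. Going from B3LYP-D3(BJ)/def2-SVP to PBE0-D3(BJ)/def2-TZVP//B3LYP-D3(BJ)/def2-SVP, in electronic energy in the gas phase, raises the barrier, counted from the reactant at its lowest located minimum, by 2.8 kcal/mol. Likewise, going from B3LYP-D3(BJ)/def2-SVP to ωB97X-D/def2-SVP//B3LYP-D3(BJ)/def2-SVP, in electronic energy in the gas phase, raises the barrier, counted from the reactant at its lowest located minimum, by 5.1 kcal/mol.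

Last comes the medium. Going from the gas phase to a conductor-like polarizable continuum model of acetonitrile at B3LYP-D3(BJ)/def2-SVP, in electronic energy, raises the barrier, counted from the reactant at its lowest located minimum, by 2.0 kcal/mol, and going from the gas phase to the SMD (solvation model based on density) continuum model of acetonitrile at B3LYP-D3(BJ)/def2-SVP, in electronic energy, raises the barrier, counted from the reactant at its lowest located minimum, by 2.5 kcal/mol. Next, going from the gas phase to a conductor-like polarizable continuum model of toluene at B3LYP-D3(BJ)/def2-SVP, in electronic energy, raises the barrier, counted from the reactant at its lowest located minimum, by 1.1 kcal/mol, and going from the gas phase to the SMD (solvation model based on density) continuum model of toluene at B3LYP-D3(BJ)/def2-SVP, in electronic energy, raises the barrier, counted from the reactant at its lowest located minimum, by 1.1 kcal/mol.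

What remains is where the step leads. The step ends with a reaction energy in electronic energy between the minima at the two ends of the path at ωB97M-V/def2-TZVP//B3LYP-D3(BJ)/def2-SVP in the gas phase that comes to -35.7 kcal/mol. It also shows a reaction energy in electronic energy between the minima at the two ends of the path at B3LYP-D3(BJ)/def2-SVP in the gas phase that comes to -33.4 kcal/mol. A third figure is a reaction energy in electronic energy between the separate, relaxed molecules of the two sides at ωB97M-V/def2-TZVP//B3LYP-D3(BJ)/def2-SVP in the gas phase that comes to -33.9 kcal/mol. The blind forecast of -48.0 kcal/mol for the reaction energy in electronic energy between the separate, relaxed molecules of the two sides at ωB97M-V/def2-TZVP//B3LYP-D3(BJ)/def2-SVP in the gas phase lies 14.1 kcal/mol under the calculated value.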